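Which groups sit on the atoms that react? The step as drawn is `COc1ccccc1[C:1]1=[CH:4][C@@H:6](C)[N:9]=[N:8][CH2:7]1>>COc1ccccc1[C:1](/[CH:4]=[CH:6]/C)=[CH2:7].[N:9]#[N:8]`. An aryl group stands on C1: a phenyl ring with a methoxy group on the ring carbon next to the point of attachment. C1 bears no hydrogen. C4 bears one hydrogen. C6 bears a methyl group and one hydrogen, and it is a stereocentre as drawn. C7 is a methylene carbon. N8 and N9 bear no substituent.

The step drawn here, read from left to right, is a retro-Diels-Alder loss of dinitrogen from a 3,6-dihydropyridazine to a diene.

What does the ring of the reactant `COc1ccccc1[C:1]1=[CH:4][C@@H:6](C)[N:9]=[N:8][CH2:7]1` look like? It has six atoms, in the sequence C1, C4, C6, N9, N8, C7, and C7 is joined back to C1. Two double bonds are drawn in it, one between C1 and C4 and one between N8 and N9. The two nitrogens stand side by side, with N9 attached to the methyl-bearing C6 and N8 attached to the methylene carbon C7.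

Which bonds break? C6-N9 breaks, and C7-N8 breaks. These two bonds are the whole link between the nitrogens and the carbon skeleton. No new bond joins atoms that were apart in the reactant.

Which bonds change their order? C6-C4 rises to a double bond. C1-C7 rises to a double bond. N8-N9 rises to a triple bond. C4-C1 drops to a single bond.

What is new in the products? The nitrogen pair is now a separate molecule, `N#N`. The carbon part is the open-chain diene `[CH2:7]=[C:1](/[CH:4]=[CH:6]/C)c1ccccc1OC`. C7 is now a terminal methylene end, and C6 bears its methyl group on a double bond drawn trans, with the stereocentre gone.

Counted from the reactant at its lowest located minimum; in this class one molecule passes through the saddle point; all at B3LYP-D3(BJ)/def2-SVP in the gas phase, the geometries and harmonic frequencies too.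

The energy that vibrations keep at absolute zero, the zero-point energy, differs between starting point and saddle point: that difference is added.

The barrier goes from 10.9 kcal/mol in electronic energy to 9.1 kcal/mol with zero-point energy: by -1.8 kcal/mol.

Four in five of 337 counted reactions of the class show a correction from -2.0 kcal/mol to -1.6 kcal/mol, median -1.8 kcal/mol.

What to try on a further reaction of the class: take off 1.8 kcal/mol, allow a margin of 0.2 kcal/mol; at least four cases in five stayed inside that.

For this reaction the median correction gives 9.1 kcal/mol, the computed barrier 9.1 kcal/mol: a gap of 0.0 kcal/mol, inside the margin.

How often such an estimate holds was counted on some computed cases of the class; for further cases it may hold less often.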